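Study note on one step, as drawn: `c1ccc([N+:4](=[CH2:7])[O-:8])cc1.C/[CH:2]=[CH:1]\C(F)(F)F>>C[C@@H:2]1[CH2:7][N:4](c2ccccc2)[O:8][C@@H:1]1C(F)(F)F`.

The forecaster thought first of the alkene and judged it not highly activated. It reasoned that a substituent on each alkene carbon should raise the barrier above the preformed complex.

The step drawn here, read from left to right, is a 1,3-dipolar cycloaddition of a nitrone to an alkene.

Here partner A is `[CH2:7]=[N+:4]([O-:8])c1ccccc1`, which bears N4, C7 and O8, and partner B is `C/[CH:2]=[CH:1]\C(F)(F)F`, which bears C1 and C2.

Reading the drawing: N4 carries the phenyl ring and is joined to C7, a methylene end, and to O8. On partner B, C1 bears the trifluoromethyl group and C2 bears the methyl group. Two bonds form, C7-C2 and O8-C1, and a ring of five atoms closes in the product, made up of C7, N4, O8, C1 and C2. The C7-N4 bond drops to a single bond, and the C2-C1 bond drops to a single bond. No atom leaves: every atom of both molecules ends up in the product, with the phenyl ring still on N4.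

Which new bond would be the shorter one at the transition state? The forecaster reasoned that C7-C2 should be the more advanced bond. It argued that the nitrone carbon would be the softer and more reactive end of the dipole and, probably mistakenly, that C2 would be the more nucleophilic alkene carbon; the methyl and trifluoromethyl groups should instead give that role to C1. It expected O8-C1 to trail and to be the longer bond at the transition state. The forecaster concluded that the transition state would be central because two full bonds had to form from a weakly bound complex. It pictured both forming bonds still stretched relative to their product lengths.

Now the calculation, taking the path from the two partners to the ring. The path runs in one stage. Its saddle point has a single imaginary frequency of 351i cm-1. Along that motion, C7-C2 makes up 72% of the stretching of the two forming bonds in the imaginary mode, and O8-C1 makes up 28% of the stretching of the two forming bonds in the imaginary mode.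

Lengths come next, the plainest thing to take off an optimised structure. Start with the carbon-carbon bond. The optimised structure has C7-C2 at 2.15 Å at the transition state, against C7-C2 at 1.54 Å at the product end of the path. The blind forecast of 2.18 Å for C7-C2 at the transition state proved 0.03 Å too long, which counts as a hit.

Next, the carbon-oxygen bond. The saddle point carries O8-C1 at 2.20 Å, with O8-C1 at 1.44 Å at the product end of the path to compare. On that distance, the blind forecast of 2.32 Å for O8-C1 at the transition state proved 0.12 Å too long, which counts as a hit.

Then the bond orders, which put a scale on these same contacts. By bond order is meant the Wiberg bond order in the IAO basis, by charge the IAO charge, at B3LYP-D3(BJ)/def2-SVP. The saddle point has C7-C2 with a bond order of 0.39 at the transition state and O8-C1 with a bond order of 0.29. Beside them stand C7-N4 with a bond order of 1.34, C2-C1 with a bond order of 1.51 and N4-O8 with a bond order of 1.24.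

How far have the new bonds come? C7-C2 stands at 39% of its change in bond order, and O8-C1 stands at 29% of its change in bond order. The two forming bonds have made 34% of their change in bond order on average, with a synchronicity of 0.86 at the transition state. That brings up the look of the saddle point as a whole. The blind forecast that the transition state would be central does not hold: this is an early transition state.

Charges now, atom by atom, taking the four atoms where the new bonds end. Each saddle-point value goes beside its starting value, so that no number stands alone. The carbon end of partner A carries -0.26 e on C7 at the reactant end of the path, then -0.19 e on C7 at the transition state. Its oxygen carries -0.50 e on O8 at the reactant end of the path, then -0.43 e on O8 at the transition state. On partner B, the methyl-bearing carbon has -0.09 e on C2 at the reactant end of the path, then -0.13 e on C2 at the transition state. The carbon with the trifluoromethyl group has -0.20 e on C1 at the reactant end of the path, then -0.16 e on C1 at the transition state.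

Energies go at the end of these notes. What follows is electronic energy at ωB97M-V/def2-TZVP on geometries from B3LYP-D3(BJ)/def2-SVP in the gas phase, with each barrier counted from the complex of the two partners, wherever nothing else is named. The whole step comes with a reaction energy of -34.8 kcal/mol in electronic energy between the minima at the two ends of the path at ωB97M-V/def2-TZVP//B3LYP-D3(BJ)/def2-SVP in the gas phase.

Then what it costs to reach the saddle-point geometry, split by molecule. Partner A pays an electronic distortion energy of partner A of 10.4 kcal/mol at B3LYP-D3(BJ)/def2-SVP in the gas phase. Partner B pays an electronic distortion energy of partner B of 8.1 kcal/mol at B3LYP-D3(BJ)/def2-SVP in the gas phase. Contact between the two brings an electronic interaction energy of -16.4 kcal/mol between the two distorted partners at the transition state at B3LYP-D3(BJ)/def2-SVP in the gas phase. The 10.4 kcal/mol of electronic energy to distort partner A, the 8.1 kcal/mol of electronic energy to distort partner B and the electronic interaction energy of -16.4 kcal/mol between them add up to the barrier of 2.1 kcal/mol in electronic energy above the separated molecules at B3LYP-D3(BJ)/def2-SVP in the gas phase.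

Counted from the complex, the step has a barrier of 12.8 kcal/mol in electronic energy above the complex of the two partners at ωB97M-V/def2-TZVP//B3LYP-D3(BJ)/def2-SVP in the gas phase. The blind forecast of 17.5 kcal/mol for the barrier in electronic energy above the complex of the two partners at ωB97M-V/def2-TZVP//B3LYP-D3(BJ)/def2-SVP in the gas phase proved 4.7 kcal/mol too high.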